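I begin with the drawing: `C[C:2]#[N+:8][N-:6]c1ccccc1.CCO[C:3]#[CH:5]>>CCO[c:3]1[n:6](-c2ccccc2)[n:8][c:2](C)[cH:5]1`. I take the left partner, `C[C:2]#[N+:8][N-:6]c1ccccc1`, and find a methyl group on C2 and a phenyl group on N6. The other partner, `[CH:5]#[C:3]OCC`, has an ethoxy group on C3 and a hydrogen on C5. In the second member that partner is `[CH:5]#[C:3]c1cccs1`, with a 2-thienyl group on C3. The left partner stays as it is. That settles the one change.

Now I place it. C2-C5 forms. N6-C3 forms. The varied group therefore sits directly on C3, an atom that gains a bond.

From the structures alone, one would expect the ethoxy member to have the lower barrier. The forecaster reasoned that the oxygen lone pair would push electron density onto C5. That atom should then attack C2. The 2-thienyl group should donate more weakly, and the forecaster thought its conjugation with the triple bond would be partly lost at C3. The ethoxy barrier was expected to lie below the other by a moderate margin.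

Energies are given in electronic energy at ωB97M-V/def2-TZVP//B3LYP-D3(BJ)/def2-SVP in the gas phase, unless something else is named, and a barrier is counted from the separated molecules. I start with the direction. The blind forecast that the ethoxy member would have the lower barrier does not hold: the barrier in electronic energy above the separated molecules at ωB97M-V/def2-TZVP//B3LYP-D3(BJ)/def2-SVP in the gas phase for the ethoxy member, 6.4 kcal/mol, is higher than that for the 2-thienyl member, 4.8 kcal/mol. Next comes the size of the gap. The blind forecast of 2.5 kcal/mol for the gap by which the ethoxy member would lie below the other, both barriers taken in electronic energy above the separated molecules at ωB97M-V/def2-TZVP//B3LYP-D3(BJ)/def2-SVP in the gas phase, came out 4.1 kcal/mol too large. I write the step from one member to the other down once: the barrier in electronic energy above the separated molecules at ωB97M-V/def2-TZVP//B3LYP-D3(BJ)/def2-SVP in the gas phase of the ethoxy member lies 1.6 kcal/mol above that of the 2-thienyl member.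

I move on to the transition states and take them bond by bond. By bond order is meant the Wiberg bond order in the IAO basis, at B3LYP-D3(BJ)/def2-SVP. The varied group stands on C3. The bond to ask about is N6-C3, then C2-C5. I check both in each member. The two members are about the same in the mean share of their change in bond order that the two forming bonds have made, the share of its change in bond order that C2-C5 has made and the share of its change in bond order that N6-C3 has made, all at the transition state. I also place both transition states along the path: the transition state is early in both members.

How evenly do the two bonds change? The synchronicity at the transition state of the ethoxy member, 0.82, is larger than that at the transition state of the 2-thienyl member, 0.63.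

Where does each step end? The ethoxy member gives `CCOc1cc(C)nn1-c1ccccc1`, and the 2-thienyl member gives `Cc1cc(-c2cccs2)n(-c2ccccc2)n1`. The reaction energy in electronic energy between the separate, relaxed molecules of the two sides at ωB97M-V/def2-TZVP//B3LYP-D3(BJ)/def2-SVP in the gas phase for the ethoxy member, -116.7 kcal/mol, is lower than that for the 2-thienyl member, -108.4 kcal/mol.

One check remains: I want to see how far the effect hangs on the method. The barrier in electronic energy above the separated molecules at B3LYP-D3(BJ)/def2-SVP in the gas phase for the ethoxy member, 2.9 kcal/mol, is higher than that for the 2-thienyl member, -0.1 kcal/mol.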